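Start by reading the groups at the reacting atoms in `O=[C:8]=[CH:5]Cl.C[CH:2]=[O:1]>>C[C@@H:2]1[C@H:5](Cl)[C:8](=O)[O:1]1`: you find a chlorine on C5 and a methyl group on C2. As drawn, from left to right, this step is a [2+2] cycloaddition of a ketene with a carbonyl compound to a beta-lactone.

What do you have on the left? Two molecules. The ketene is `O=[C:8]=[CH:5]Cl`: C5 is double-bonded to C8, and C8 also has a double bond to an unlabelled oxygen. The carbonyl compound is `C[CH:2]=[O:1]`, an aldehyde in which C2 is double-bonded to O1. And on the right? One molecule, `C[C@@H:2]1[C@H:5](Cl)[C:8](=O)[O:1]1`. It holds a four-membered ring. Which bonds are new? Two bonds form, C5-C2 and C8-O1, each joining the ketene to the carbonyl compound. What becomes of the double bonds between the reacting atoms? C5-C8 drops to a single bond, and C2-O1 drops to a single bond. And the stereochemistry? C2 and C5 are drawn as stereocentres on the right, each with its configuration written into the structure.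

Both reaction energies are taken between the separate, relaxed molecules of the two sides, the reactant side's energy being taken off the product side's; the geometries, the harmonic frequencies and the energies all come from one level, B3LYP-D3(BJ)/def2-SVP in the gas phase; in this class two molecules become one. This step's reaction energy: -37.9 kcal/mol in electronic energy, -32.6 kcal/mol with zero-point energy; the correction is +5.3 kcal/mol. The correction is a change in zero-point energy, the energy that every vibration keeps even at absolute zero: one molecule made from two has more vibrations than the two had together. Over all 22,029 computed steps in which two molecules become one, whatever their class, none larger than 28 non-hydrogen atoms, the middle one of the corrections is +4.5 kcal/mol; four in five stay between +3.4 kcal/mol and +5.6 kcal/mol; a step of an unknown class can go by this: add 4.5 kcal/mol to its electronic reaction energy, give or take 1.1 kcal/mol. That count is mostly of cycloadditions, though, and a whole class of any kind can lie outside its margin. +4.8 kcal/mol is the median correction of 383 counted steps of this one class; four in five of them lie from +4.2 kcal/mol to +5.2 kcal/mol; the step told here stands over that range. To estimate the reaction energy with zero-point energy of a further step of this class, add 4.8 kcal/mol to its electronic reaction energy and allow 0.6 kcal/mol, that range's farthest reach from its median; a margin here is on the correction alone, not on the reaction energy's own accuracy. For this step the coarser estimate is -33.4 kcal/mol, the computed value -32.6 kcal/mol: 0.8 kcal/mol away, inside the coarser rule's margin of 1.1 kcal/mol. The class's rule on this step: -37.9 kcal/mol plus 4.8 kcal/mol gives -33.1 kcal/mol, 0.5 kcal/mol from the computed -32.6 kcal/mol, inside the class's margin of 0.6 kcal/mol; on this step the class's rule is the closer of the two; a step beyond the end of the class's range that lies nearer the median can still lie inside the class's margin, which is that range's longer side.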